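Bonds to make and break, starting from the drawn reaction `COC(=O)[C:5]1=[C:3](C(C)(C)C)[CH2:1][N:8]=[N:7][CH2:2]1>>COC(=O)[C:5]([C:3](C(C)(C)C)=[CH2:1])=[CH2:2].[N:8]#[N:7]`: two bonds break, C1-N8 and C2-N7, and no bond forms between atoms that were unbonded. Everything else is a change of order. C1-C3 rises to a double bond. C5-C2 rises to a double bond. N7-N8 rises to a triple bond. C3-C5 drops to a single bond.

Now the reactant as drawn. The ring has six atoms; going around, they are C5, C3, C1, N8, N7 and C2. It holds two double bonds, C3-C5 and N7-N8, and a methylene carbon separates them on each side. Those methylene carbons are C1 and C2, each bonded to one nitrogen. C3 carries the tert-butyl group and C5 carries the methyl ester group, so the ring is unsymmetrical as drawn: C1 is bonded to the carbon with the tert-butyl group, C2 to the carbon with the ester.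

Electron bookkeeping, which says nothing about timing: three pairs move around the ring in one circle. The pair of C1-N8 goes into C1-C3, the pair of C3-C5 goes into C5-C2, and the pair of C2-N7 goes into N7-N8.

What comes out? The carbons C1, C3, C5 and C2 make an open chain with a double bond at each end, a diene with the tert-butyl group on C3 and the ester on C5. N7 and N8 leave as dinitrogen. One ring molecule gives two molecules. Neither substituent has a bond that changes, and no hydrogen moves.

How high is the barrier to this fragmentation?

No structure was relaxed in a solvent: each number there rests on single points at the gas-phase geometries and is set against the gas phase; energies are electronic, at B3LYP-D3(BJ)/def2-SVP, the barrier counted from the minimum at the reactant end of the path; 0.5 kcal/mol or less counts as about the same. For the ring breaking apart, the calculation finds a barrier of 14.0 kcal/mol in the gas phase. In acetonitrile the conductor-like model raises the barrier by 0.7 kcal/mol and SMD raises it by 1.2 kcal/mol. In toluene the conductor-like model raises the barrier by 0.3 kcal/mol and SMD raises it by 0.6 kcal/mol: the first counts as about the same as in the gas phase. Between the two solvents in the conductor-like model the barrier differs by 0.4 kcal/mol, which counts as about the same. Charges are IAO charges. The labelled atoms are the ring carbons C1, C2, C3 and C5 and the ring nitrogens N7 and N8, the whole ring as drawn; at them C1-N8 and C2-N7 break, C1-C3 and C5-C2 rise to double bonds, N7-N8 rises to a triple bond and C3-C5 drops to a single bond. At the transition state the labelled atoms bear about as much charge, signs aside, as at the reactant end of the path. Take 100 steps computed alike whose labelled atoms bear about as much charge, signs aside, at the transition state: acetonitrile in the conductor-like model lowers the barrier in 46 of them, leaves it about the same in 36 and raises it in 18; this step is among the 18 with the higher barrier; in SMD acetonitrile raises this step's barrier.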